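`C=[CH:1][NH:9][CH:6](C)[NH:4]N`

At the saddle point the reacting atoms C1, N9, C6 and N4 form a ring of four atoms, and every bond that changes lies in it. The starting molecule `C=[CH:1][NH:9][CH:6](C)[NH:4]N` carries C6 between two nitrogen atoms: N9, which is bonded to the vinyl carbon C1, and N4, which bears the terminal amino group. C6 also holds a methyl group. The whole step is written `C=[CH:1][NH:9][CH:6](C)[NH:4]N>>[H]/[N:9]=[CH:6]\C.C=[CH:1][NH:4]N`. Read from the drawn structures, N4-C1 forms, N9-C1 breaks and C6-N4 breaks, while C6-N9 rises to a double bond. The vinyl group is thus handed from one nitrogen atom to the other, and the molecule splits into the imine `[H]/N=C\C` and the vinyl hydrazine `C=CNN`.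

How high is the barrier of such an exchange within four atoms, and by how much does the number differ from one level of theory to another? A convention comes before any energy: barriers are counted from the minimum at the reactant end of the path; unless something else is named they are given in electronic energy, in the gas phase, at B3LYP-D3(BJ)/def2-SVP. The saddle point and the minima on both sides were optimised at that level alone, and every other level enters as a single point on those structures. At the geometry's own level the calculation finds a barrier of 72.2 kcal/mol in electronic energy above the minimum at the reactant end of the path at B3LYP-D3(BJ)/def2-SVP in the gas phase. The accompanying energy balance is a reaction energy in electronic energy between the minima at the two ends of the path at B3LYP-D3(BJ)/def2-SVP in the gas phase that comes to 9.0 kcal/mol.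

The nearest relative by name is the same level with its dispersion term left out, for which the result is a barrier of 73.5 kcal/mol in electronic energy above the minimum at the reactant end of the path at B3LYP/def2-SVP//B3LYP-D3(BJ)/def2-SVP in the gas phase. As for the term itself, at B3LYP-D3(BJ)/def2-SVP, in electronic energy, the D3(BJ) dispersion term lowers the barrier, counted from the minimum at the reactant end of the path, by 1.4 kcal/mol. The products' side is described by a reaction energy in electronic energy between the minima at the two ends of the path at B3LYP/def2-SVP//B3LYP-D3(BJ)/def2-SVP in the gas phase that comes to 9.1 kcal/mol.

Next come the two levels with the other basis set. One of them yields a barrier of 70.5 kcal/mol in electronic energy above the minimum at the reactant end of the path at M06-2X/def2-TZVP//B3LYP-D3(BJ)/def2-SVP in the gas phase. In terms of the shift, set against B3LYP-D3(BJ)/def2-SVP, M06-2X/def2-TZVP//B3LYP-D3(BJ)/def2-SVP lowers the barrier, counted from the minimum at the reactant end of the path, by 1.7 kcal/mol, both in electronic energy in the gas phase. Its energy balance is a reaction energy in electronic energy between the minima at the two ends of the path at M06-2X/def2-TZVP//B3LYP-D3(BJ)/def2-SVP in the gas phase that comes to 9.8 kcal/mol. The remaining level returns a barrier of 69.8 kcal/mol in electronic energy above the minimum at the reactant end of the path at ωB97M-V/def2-TZVP//B3LYP-D3(BJ)/def2-SVP in the gas phase, and beside it stands a reaction energy in electronic energy between the minima at the two ends of the path at ωB97M-V/def2-TZVP//B3LYP-D3(BJ)/def2-SVP in the gas phase that comes to 9.5 kcal/mol. For the barrier, set against B3LYP-D3(BJ)/def2-SVP, ωB97M-V/def2-TZVP//B3LYP-D3(BJ)/def2-SVP lowers the barrier, counted from the minimum at the reactant end of the path, by 2.3 kcal/mol, both in electronic energy in the gas phase.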